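`COC[N:6]=[N+:8]=[N-:3].Clc1cccc([C:4]#[CH:9])c1`

The question asks which number belongs to the barrier of a step between an azide and an alkyne, given that one saddle point can be quoted in several ways. N6 is the azide nitrogen that carries the methoxymethyl group, N8 is the central nitrogen, and N3 is the bare end of the chain. On the alkyne, C4 carries the chlorophenyl ring and C9 carries a hydrogen atom. The reaction as drawn is `COC[N:6]=[N+:8]=[N-:3].Clc1cccc([C:4]#[CH:9])c1>>COC[n:6]1[n:8][n:3][cH:9][c:4]1-c1cccc(Cl)c1`. The step drawn here, read from left to right, is a 1,3-dipolar cycloaddition of an azide to an alkyne. Two bonds form, N6-C4 and N3-C9. The product ring holds five atoms, three of them nitrogen and two of them carbon, and the methoxymethyl group and the chlorophenyl ring stand on neighbouring ring atoms.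

How high is the saddle point between the two sides? How does its height depend on the kind of energy? From which zero is it counted? For the numbers that answer this, energies are given in electronic energy at ωB97M-V/def2-TZVP//B3LYP-D3(BJ)/def2-SVP in the gas phase and a barrier is counted from the separated molecules, unless something else is named. The bare electronic energy comes first, and the calculation finds a 17.6 kcal/mol barrier in electronic energy above the separated molecules at ωB97M-V/def2-TZVP//B3LYP-D3(BJ)/def2-SVP in the gas phase.

Zero-point energy is the next kind, and here the step has an 18.3 kcal/mol barrier in electronic energy with zero-point energy above the separated molecules at ωB97M-V/def2-TZVP//B3LYP-D3(BJ)/def2-SVP in the gas phase. Enthalpy comes next, with a 17.9 kcal/mol barrier in enthalpy above the separated molecules at ωB97M-V/def2-TZVP//B3LYP-D3(BJ)/def2-SVP in the gas phase. Free energy follows, and the same saddle point stands at a 31.1 kcal/mol barrier in free energy (harmonic, 1 atm) above the separated molecules at ωB97M-V/def2-TZVP//B3LYP-D3(BJ)/def2-SVP in the gas phase. With the low modes treated after Grimme, the step has a 32.2 kcal/mol barrier in free energy (low modes after Grimme, 1 atm) above the separated molecules at ωB97M-V/def2-TZVP//B3LYP-D3(BJ)/def2-SVP in the gas phase.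

The standard state of a free energy is the reference concentration of each dissolved species, to which that free energy refers. On the molar standard state, the harmonic treatment gives a 29.2 kcal/mol barrier in free energy (harmonic, 1 M) above the separated molecules at ωB97M-V/def2-TZVP//B3LYP-D3(BJ)/def2-SVP in the gas phase. The treatment after Grimme on that standard state gives a 30.3 kcal/mol barrier in free energy (low modes after Grimme, 1 M) above the separated molecules at ωB97M-V/def2-TZVP//B3LYP-D3(BJ)/def2-SVP in the gas phase.

The zero can also move. The two partners form a complex at the reactant end of the path, and this minimum is a starting point of its own. From there the saddle point stands at a 22.6 kcal/mol barrier in electronic energy above the complex of the two partners at ωB97M-V/def2-TZVP//B3LYP-D3(BJ)/def2-SVP in the gas phase. In free energy, with the low modes after Grimme and the molar standard state, the same climb is a 23.9 kcal/mol barrier in free energy (low modes after Grimme, 1 M) above the complex of the two partners at ωB97M-V/def2-TZVP//B3LYP-D3(BJ)/def2-SVP in the gas phase. How far apart do the two zeros lie? Counted from the complex of the two partners the barrier in electronic energy at B3LYP-D3(BJ)/def2-SVP in the gas phase is 6.7 kcal/mol higher than counted from the separated molecules. The depth of the complex is no sharp number here: in a double-zeta basis close partners borrow each other's basis functions, and that lowers both the complex and the transition state by a few kcal/mol against the separated molecules.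

Where does the step lead? The path ends at the product `COCn1nncc1-c1cccc(Cl)c1`. The step has a reaction energy of -64.6 kcal/mol in electronic energy between the minima at the two ends of the path at B3LYP-D3(BJ)/def2-SVP in the gas phase. The calculation also finds a reaction energy of -66.9 kcal/mol in electronic energy between the minima at the two ends of the path at ωB97M-V/def2-TZVP//B3LYP-D3(BJ)/def2-SVP in the gas phase.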